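`Cl[C:8]#[N+:4][O-:5].C[C:3](C)=[S:9]>>C[C:3]1(C)[O:5][N:4]=[C:8](Cl)[S:9]1`

`Cl[C:8]#[N+:4][O-:5].CC[C:3](C)=[S:9]>>CC[C@@:3]1(C)[O:5][N:4]=[C:8](Cl)[S:9]1`

The two reactions shown share their class: either one, taken from left to right as drawn, is a 1,3-dipolar cycloaddition of a nitrile oxide to a thiocarbonyl group.

One of the two methyl groups on C3 in the methyl member is an ethyl group in the ethyl member. The left-hand side of each reaction has two molecules. One is the nitrile oxide, with chlorine on C8, C8 triple-bonded to N4, and N4 bonded to O5, with a positive formal charge on N4 and a negative one on O5. The other carries the thiocarbonyl group, with C3 double-bonded to S9. The right-hand side has one molecule, a five-membered ring of C3, O5, N4, C8 and S9. In both members, C8-S9 forms and O5-C3 forms, C8-N4 drops to a double bond, S9-C3 drops to a single bond, and the two formal charges are gone. No pair of bonded atoms is parted. The changed group stands on C3 on both sides, directly on an atom whose bonds change: at the thiocarbonyl carbon on the left, and at the ring carbon between O5 and S9 on the right.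

Two reaction energies within 1.0 kcal/mol of each other are too close to call; otherwise the more negative one is named as the lower; the four numbers rest on the structures optimised at B3LYP-D3(BJ)/def2-SVP, on which the harmonic frequencies are computed at the same level; neither the level nor the medium changes: each number is a reaction energy at B3LYP-D3(BJ)/def2-SVP in the gas phase; right-hand side less left-hand side, taken between the separate, relaxed molecules of the two sides: that is either member's reaction energy; free energy is meant at 298.15 K, with each molecule as an ideal gas at 1 atm; a product that is one molecule has less free motion than the two reactants had, and only the free energy counts that loss of entropy.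

The methyl member's reaction energy in electronic energy amounts to -49.1 kcal/mol, the ethyl member's to -50.5 kcal/mol: the ethyl member is lower in reaction energy by 1.4 kcal/mol.

Taken in free energy, the reaction energy is -31.0 kcal/mol in the methyl member's case and -33.2 kcal/mol in the ethyl member's: the ethyl member is lower in reaction energy by 2.2 kcal/mol.

Subtracting the methyl member's reaction energy from the ethyl member's gives the energy of a formal exchange: the ethyl member's reaction forwards, the methyl member's backwards.

From electronic energy to free energy, +18.1 kcal/mol is the shift of the methyl member's reaction energy and +17.3 kcal/mol that of the ethyl member's; that takes the difference from -1.4 kcal/mol to -2.2 kcal/mol: a change of 0.8 kcal/mol.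

In this class, where 83 pairs of 59 reactions are counted, this change of the kind of energy shifts a reaction energy by 16.4 kcal/mol and the difference within a pair by 0.8 kcal/mol, median sizes; in eight pairs out of ten the difference changes by at most 1.0 kcal/mol; of 55 pairs with a lower member in electronic energy, that member is still the lower in free energy in 53, the other one in none, and the call is too close in 2; this pair was itself counted for the class.

For a pair of the class that was not counted, the difference in free energy can be put equal to the one in electronic energy, a rule that is off by 1.0 kcal/mol or less eight times out of ten; of the 55 ranked pairs the ranking survives in 53; single reaction energies are shifted at least twice as much, 16.4 kcal/mol against 0.8 kcal/mol in the median; whether the harmonic treatment is right in itself, these counts do not say.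

For this pair the rule is off by 0.8 kcal/mol, a miss within the 1.0 kcal/mol that covers eight pairs in ten; and the ethyl member keeps the lower reaction energy from electronic energy to free energy.

How often such an estimate holds was counted on some computed cases of the class; for further cases it may hold less often.

B3LYP-D3(BJ)/def2-SVP puts the electronic reaction energies too high: on the same geometries ωB97M-V/def2-TZVP gives -57.1 kcal/mol for the methyl member and -58.0 kcal/mol for the ethyl member.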